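`COc1ccc([C:2](=[CH2:3])[CH2:6][O:8][C:1](SC)=[S:5])cc1`

Student: What is "the barrier" of this step, when one saddle point can be quoted as several different numbers?

Tutor: Begin with the bonds. S5-C3 has to form and O8-C6 has to break, and the step as drawn is `COc1ccc([C:2](=[CH2:3])[CH2:6][O:8][C:1](SC)=[S:5])cc1>>COc1ccc([C:2]([CH2:3][S:5][C:1](SC)=[O:8])=[CH2:6])cc1`. In the reactant, O8 joins C6 to C1, S5 is double-bonded to C1, and C2 is double-bonded to C3 while also carrying C6 and the ring with the methoxy group. So the double bonds have to move as well: C1-O8 rises to a double bond and S5-C1 drops to a single bond, while C6-C2 rises to a double bond and C2-C3 drops to a single bond.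

As drawn, from left to right, this step is a concerted [3,3] rearrangement of an O-allylic thiono compound to the S-allylic thiolo compound.

How high does the saddle point stand above the reactant? How far does that number move when the kind of energy changes, when the method changes on the same geometries, and when the medium changes? And where does the step end?

We need a convention before any number. The level is ωB97M-V/def2-TZVP//B3LYP-D3(BJ)/def2-SVP in the gas phase and the energies are given in electronic energy, unless something else is named; a barrier is counted from the reactant at its lowest located minimum. The reference number for this step is a 30.1 kcal/mol barrier in electronic energy above the reactant at its lowest located minimum at ωB97M-V/def2-TZVP//B3LYP-D3(BJ)/def2-SVP in the gas phase.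

Now go through the kinds of energy, one at a time. Zero-point energy is the vibrational energy that a molecule keeps even in its lowest state. With that term included, next comes a 28.6 kcal/mol barrier in electronic energy with zero-point energy above the reactant at its lowest located minimum at ωB97M-V/def2-TZVP//B3LYP-D3(BJ)/def2-SVP in the gas phase. Enthalpy gives a 28.3 kcal/mol barrier in enthalpy above the reactant at its lowest located minimum at ωB97M-V/def2-TZVP//B3LYP-D3(BJ)/def2-SVP in the gas phase. Free energy gives a 29.4 kcal/mol barrier in free energy (harmonic, 1 atm) above the reactant at its lowest located minimum at ωB97M-V/def2-TZVP//B3LYP-D3(BJ)/def2-SVP in the gas phase. The treatment of the low modes gives a 29.0 kcal/mol barrier in free energy (low modes after Grimme, 1 atm) above the reactant at its lowest located minimum at ωB97M-V/def2-TZVP//B3LYP-D3(BJ)/def2-SVP in the gas phase. The standard state comes next, with a 29.4 kcal/mol barrier in free energy (harmonic, 1 M) above the reactant at its lowest located minimum at ωB97M-V/def2-TZVP//B3LYP-D3(BJ)/def2-SVP in the gas phase. The same standard state with the other treatment of the low modes has a 29.0 kcal/mol barrier in free energy (low modes after Grimme, 1 M) above the reactant at its lowest located minimum at ωB97M-V/def2-TZVP//B3LYP-D3(BJ)/def2-SVP in the gas phase.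

Now keep the structures as they are and change the method. With the saddle point and the minima on both sides kept as optimised at B3LYP-D3(BJ)/def2-SVP, the barrier in electronic energy above the reactant at its lowest located minimum in the gas phase comes to 24.3 kcal/mol at B3LYP-D3(BJ)/def2-SVP, 23.4 kcal/mol at B3LYP-D3(BJ)/def2-TZVP, 31.0 kcal/mol at M06-2X/6-31G(d), 27.4 kcal/mol at PBE0-D3(BJ)/def2-SVP and 30.1 kcal/mol at ωB97M-V/def2-TZVP. With the basis set alone changed, set against B3LYP-D3(BJ)/def2-SVP, B3LYP-D3(BJ)/def2-TZVP//B3LYP-D3(BJ)/def2-SVP moves the barrier, counted from the reactant at its lowest located minimum, by 0.9 kcal/mol, which counts as about the same, both in electronic energy in the gas phase. With the functional changed, set against B3LYP-D3(BJ)/def2-SVP, PBE0-D3(BJ)/def2-SVP//B3LYP-D3(BJ)/def2-SVP raises the barrier, counted from the reactant at its lowest located minimum, by 3.1 kcal/mol, both in electronic energy in the gas phase. With functional and basis set both changed, set against B3LYP-D3(BJ)/def2-SVP, M06-2X/6-31G(d)//B3LYP-D3(BJ)/def2-SVP raises the barrier, counted from the reactant at its lowest located minimum, by 6.7 kcal/mol, both in electronic energy in the gas phase.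

The medium comes last, with two continuum models for each of two solvents. Going from the gas phase to a conductor-like polarizable continuum model of toluene at B3LYP-D3(BJ)/def2-SVP, in electronic energy, moves the barrier, counted from the reactant at its lowest located minimum, by 0.7 kcal/mol, which counts as about the same, and going from the gas phase to the SMD (solvation model based on density) continuum model of toluene at B3LYP-D3(BJ)/def2-SVP, in electronic energy, moves the barrier, counted from the reactant at its lowest located minimum, by 0.6 kcal/mol, which counts as about the same. The second solvent gives a pair as well: going from the gas phase to a conductor-like polarizable continuum model of acetonitrile at B3LYP-D3(BJ)/def2-SVP, in electronic energy, lowers the barrier, counted from the reactant at its lowest located minimum, by 1.2 kcal/mol, and going from the gas phase to the SMD (solvation model based on density) continuum model of acetonitrile at B3LYP-D3(BJ)/def2-SVP, in electronic energy, lowers the barrier, counted from the reactant at its lowest located minimum, by 1.2 kcal/mol.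

Where does the step lead? The step shows a -10.3 kcal/mol reaction energy in electronic energy between the minima at the two ends of the path at B3LYP-D3(BJ)/def2-SVP in the gas phase. The step ends with a -12.0 kcal/mol reaction energy in electronic energy between the minima at the two ends of the path at ωB97M-V/def2-TZVP//B3LYP-D3(BJ)/def2-SVP in the gas phase.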